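`[RhH:3]<-1(<-[P](C(C)C)(C(C)C)C(C)C)(<-[C-]#[O+])(<-[C-]#[O+])<-[CH2:2]=[CH:1]1[C@@H]1CC(=O)c2c(S1)cccc2`

The organic partner is a thiochromanone whose vinyl group, C1-C2, sits side-on on the rhodium atom Rh3: `[RhH:3]<-1(<-[P](C(C)C)(C(C)C)C(C)C)(<-[C-]#[O+])(<-[C-]#[O+])<-[CH2:2]=[CH:1]1[C@@H]1CC(=O)c2c(S1)cccc2>>[Rh:3](<-[C-]#[O+])(<-[P](C(C)C)(C(C)C)C(C)C)(<-[C-]#[O+])[C@H:1]([CH3:2])[C@@H]1CC(c2c(cccc2)S1)=O`. Arrows in the drawing mark atoms through which ligands lend electrons to the metal, and neighbouring carbons with arrows are held side-on as one unit. Energies and structures were produced by OrbMol v2, a neural network potential. The ligands of Rh3 at the start include triisopropylphosphine and two carbon monoxide ligands. The hydrogen H3 also sits directly on Rh3, as a hydride. The thiochromanone carries a ketone in its sulfur-containing ring, which is fused to a benzene ring, and the vinyl group hangs from the ring carbon next to sulfur. That ring stays untouched, and its stereocentre keeps its configuration throughout. The step is a hydride shift from rhodium to the end carbon of a bound alkene. In the drawing C2-H3 forms while Rh3-H3 and Rh3-C2 break. The carbonyl ligands and the phosphine remain on Rh3, C1 stays attached to the metal as the carbon of an alkyl group, and C2 ends as a methyl group.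

The drawing gives connections alone and leaves the shape of the step open. How does the alkene lie against the hydride at the outset? At the start the alkene lies across the line from Rh3 to H3, so its turn is part of the climb. How far has the hydrogen travelled when the top of the climb is reached? In the reactant form Rh3-H3 is 1.56 Å, at the transition state 1.63 Å, and at the transition state C2-H3 is 1.56 Å, in the product form 1.09 Å. Does the metal keep hold of the carbon atoms during the transfer? At the saddle point Rh3-C2 measures 2.21 Å, and Rh3-C1 measures 2.13 Å in the transition structure. What becomes of the alkene bond between C1 and C2? In the reactant form C1-C2 is 1.40 Å, at the saddle point 1.44 Å, in the product form 1.53 Å. What angles does the moving hydrogen make with its partners? At the transition state the angle Rh3-H3-C2 comes to 88°, and the angle C1-Rh3-H3 measures 76° at the saddle point. How many arrangements of the ligands enter the energies? One arrangement of the ligands was computed.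

OrbMol v2 was fitted to ωB97M-V/def2-TZVPD; a small network trained at this level on like steps corrected its electronic energies. Zero-point energy is left out of the electronic energies, and a hydrogen moves in this step. Barriers count from the starting form, in gas-phase electronic energy. The forward direction carries a 15.0 kcal/mol barrier. One initial conformer stands behind the barrier. The end lies 10.8 kcal/mol below the start, which leaves a return barrier of 25.8 kcal/mol.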